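`c1ccc(O/[CH:2]=[CH:9]/[O:1][CH2:5][C:3]#[CH:8])cc1>>c1ccc(O[C@@H:2]([CH:8]=[C:3]=[CH2:5])[CH:9]=[O:1])cc1`

`C[Si](C)(C)O/[CH:2]=[CH:9]/[O:1][CH2:5][C:3]#[CH:8]>>C[Si](C)(C)O[C@H:2]([CH:8]=[C:3]=[CH2:5])[CH:9]=[O:1]`

Read from left to right, both reactions drawn here are of one class: each is a propargyl Claisen-type [3,3]-sigmatropic rearrangement to an allene.

Same in both: the chain of six atoms C2, C9, O1, C5, C3, C8. C2 and C9 are joined by a double bond, and each of these two alkene carbons carries an oxygen. O1 is the one on C9. C5 is the methylene carbon of the propargyl unit on O1, and C3 and C8 are its alkyne carbons, with C8 the terminal one that keeps its hydrogen.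

The bond changes are the same too. C2-C8 forms and O1-C5 breaks, and the reacting atoms form a ring of six atoms at the transition state. C9-O1 rises to a double bond, C2-C9 drops to a single bond, C5-C3 rises to a double bond, and C3-C8 drops from a triple to a double bond.

The one thing changed is the group on C2, an atom that gains a bond. The phenoxy member has a phenyl ring on the oxygen there; the trimethylsiloxy member has a silicon with three methyl groups on it. Either group stays on C2 from reactant to product.

Each product is an aldehyde, with C9 as the carbonyl carbon and O1 as its oxygen. C2 is now a tetrahedral carbon holding its hydrogen, the phenoxy or trimethylsiloxy group, C9, and the allene C8, C3, C5, with C5 as the methylene end.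

At 1.0 kcal/mol or less a gap counts as too close to call; the two barriers have the same kind of zero: the reactant at its lowest located minimum; every barrier below is computed at B3LYP-D3(BJ)/def2-SVP in the gas phase; one set of geometries, from B3LYP-D3(BJ)/def2-SVP, serves both kinds of energy, and the harmonic frequencies come from there too; for the free energies every molecule counts as an ideal gas at 1 atm and 298.15 K.

In electronic energy one finds a barrier of 24.0 kcal/mol for the phenoxy member and of 22.6 kcal/mol for the trimethylsiloxy member; the trimethylsiloxy member's is the lower by 1.4 kcal/mol.

In free energy, the phenoxy member has a barrier of 23.1 kcal/mol and the trimethylsiloxy member one of 22.8 kcal/mol; the gap, 0.3 kcal/mol, is too close to call.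

From electronic energy to free energy the phenoxy member's barrier moves by -0.9 kcal/mol and the trimethylsiloxy member's by +0.2 kcal/mol; with its sign, as the trimethylsiloxy member's barrier less the phenoxy member's, the gap reads -1.4 kcal/mol and then -0.3 kcal/mol: a move of 1.1 kcal/mol.

Taking the counted pairs of the class together, 79 pairs of 54 reactions, barriers move by 1.0 kcal/mol in the median, gaps by 0.5 kcal/mol, each taken without its sign; in eight of ten pairs the gap moves by 1.0 kcal/mol at most; counted over the 64 pairs whose gap is called in electronic energy: the same order in free energy in 62, the other order in none, too close to call in 2; this pair is among those counted.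

With a further pair of the class in view, carry the gap over from electronic energy to free energy unchanged and allow 1.0 kcal/mol, which covers eight cases of ten; against a gap's 0.5 kcal/mol, a barrier's own median move is 1.0 kcal/mol: twice as much or more; how true the harmonic treatment is lies outside these numbers.

This pair's gap moves by 1.1 kcal/mol, beyond the allowance of 1.0 kcal/mol; the trimethylsiloxy member has the lower barrier in electronic energy; in free energy the two are too close to call.

How often such an estimate holds was counted on some computed cases of the class; for further cases it may hold less often.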